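Which bonds change in the step `C=[N:8][C@H:5](N)[CH2:3][C:2]#N>>N[CH:5]=[CH2:3].C=[N:8][C:2]#N`, what is formed, and what correction does its barrier carry? The ring of reacting atoms at the saddle point has four members, N8, C5, C3 and C2, and the bonds change within it. A carbon-nitrogen bond forms, a carbon-carbon bond breaks, a carbon-nitrogen bond breaks and a carbon-carbon single bond becomes a double bond: this step and the other members of its class, steps that start from one molecule, taken from two public data sets and computed anew, share this pattern of bonds. In the steps of one class the same bonds change and the same ones share an atom; the members have at most 10 non-hydrogen atoms.

The reactant is an open-chain molecule of seven non-hydrogen atoms. Its stereocentre is C5, which bears a hydrogen, an amino group, the imine nitrogen N8 and the methylene carbon C3. N8 is joined to C5 by a single bond and carries a double bond to a terminal methylene carbon. C3 links C5 to C2, the carbon of a cyano group. Between the labelled atoms, N8-C2 forms, C3-C2 breaks and C5-N8 breaks, and C5-C3 rises to a double bond. The one reactant gives two molecules. One product is aminoethene, `[CH2:3]=[CH:5]N`: C5 now bears the amino group and a hydrogen, and C3 bears two hydrogens. The other product, `C=[N:8][C:2]#N`, is an imine with a cyano group on its nitrogen: N8 now bears C2 by the new bond, alongside its double bond to the methylene carbon. C2 now stands on nitrogen at both ends.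

In this class one molecule passes through the saddle point; level, geometries and harmonic frequencies: B3LYP-D3(BJ)/def2-SVP; an ideal gas, 298.15 K, 1 atm; barriers count from the minimum at the reactant end of the path. To the electronic barrier are added the changes in zero-point energy and thermal enthalpy and the entropy term, which is minus the temperature times the change in entropy. -1.9 kcal/mol: that is the correction of this step, whose barrier is 63.2 kcal/mol in electronic energy and 61.3 kcal/mol in free energy. Four in five of 387 counted steps of the class show a correction from -3.4 kcal/mol to -0.8 kcal/mol, median -1.9 kcal/mol; this step's correction lies inside that range. With only the electronic barrier of a further step in hand: take off 1.9 kcal/mol, keep 1.5 kcal/mol as margin; at least four of five counted steps lay inside. Applied here the rule yields 61.3 kcal/mol, the calculation 61.3 kcal/mol; that leaves 0.0 kcal/mol, which is inside the margin.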